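`O=[c:5]1[o:4][c:1](-c2ccccc2)[n:8][n:9]1-c1ccc(Cl)cc1`

A phenyl group sits on C1, a chlorophenyl group with its chlorine para to the attachment point sits on N9, and C5 carries a carbonyl oxygen: `O=[c:5]1[o:4][c:1](-c2ccccc2)[n:8][n:9]1-c1ccc(Cl)cc1>>O=[C:5]=[O:4].Clc1ccc([N-:9][N+:8]#[C:1]c2ccccc2)cc1`.

The step drawn here, read from left to right, is a loss of carbon dioxide from a 1,3,4-oxadiazol-2(3H)-one to a nitrile imine.

What is the reactant built on? It holds one five-membered heterocycle beside its two benzene rings, and that heterocycle contains two nitrogens, one oxygen and two carbons. Read around the ring, the atoms run C5, O4, C1, N8, N9 and back to C5. O4 therefore bridges the two ring carbons, and N8 and N9 are bonded to each other. C1 stands between O4 and N8, while C5 stands between O4 and N9.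

Which bonds break? Two do, C1-O4 and N9-C5, and they share no atom. Cutting both divides the ring into two fragments. One holds C5, O4 and the carbonyl oxygen. The other holds C1, N8 and N9, along with the phenyl and chlorophenyl groups.

Which bonds change their order in the same step? C5-O4 rises to a double bond. C1-N8, the double bond of the ring as drawn, is a triple bond in the open-chain product.

What is new in the two products? C5 now bears two double bonds to oxygen and nothing else, and this small molecule is carbon dioxide. The larger product is an open chain, with C1 bearing the phenyl group and its new triple bond. N8 carries a formal positive charge, and N9, still holding the chlorophenyl group, carries a formal negative charge.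

In this class one molecule passes through the saddle point; level, geometries and harmonic frequencies: B3LYP-D3(BJ)/def2-SVP; an ideal gas, 298.15 K, 1 atm; barriers count from the reactant at its lowest located minimum.

A Gibbs free energy of activation adds to the electronic barrier the changes in zero-point energy, thermal enthalpy and, times minus the temperature, entropy.

53.4 kcal/mol in electronic energy, 48.2 kcal/mol in free energy: a correction of -5.2 kcal/mol.

One molecule keeps its translation and nearly all its rotation: the entropy term alone comes to -2.7 kcal/mol.

Over 83 counted reactions of the class: a median of -5.0 kcal/mol, -5.7 kcal/mol to -4.2 kcal/mol for four in five; here it lies inside that range.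

For a further reaction of the class: its electronic barrier less 5.0 kcal/mol, margin 0.8 kcal/mol: enough in at least four of five counted reactions.

For this reaction the median correction gives 48.4 kcal/mol, the computed barrier 48.2 kcal/mol: a gap of 0.2 kcal/mol, inside the margin.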